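`COc1ccc([S@@:2](=[O:4])[C@@H:6](C)[CH3:5])cc1`

On the left, the sulfur atom S2 carries a methoxyphenyl ring, with the methoxy group para to S2, and it is doubly bonded to O4. C6, the carbon bonded to S2, bears a methyl group besides C5, and C5 is itself a methyl carbon that holds H5. The reaction as drawn is `COc1ccc([S@@:2](=[O:4])[C@@H:6](C)[CH3:5])cc1>>COc1ccc([S:2][OH:4])cc1.C[CH:6]=[CH2:5]`. As drawn, from left to right, this step is a sulfoxide syn elimination.

The reactant side is one molecule, the aryl isopropyl sulfoxide `COc1ccc([S@@](=O)C(C)C)cc1`, with S2 drawn as a stereocentre. The product side is two molecules: the aryl sulfenic acid `COc1ccc([S:2][OH:4])cc1` and propene `[CH2:5]=[CH:6]C`. Two bonds are gone on the product side. H5-C5 breaks, which takes H5 off the methyl carbon, and C6-S2 breaks, which parts the three-carbon fragment from sulfur. One new bond appears: H5-O4 forms, and O4 becomes the hydroxyl oxygen of the sulfenic acid. The link between sulfur and oxygen, drawn double in the sulfoxide, is drawn single in the acid, where S2 is no longer a stereocentre. C5-C6 rises to a double bond. C5 ends as the methylene end of propene and C6 as its inner carbon.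

Throughout this class one molecule becomes two; energies, geometries and harmonic frequencies alike come from B3LYP-D3(BJ)/def2-SVP, gas phase; each reaction energy is the difference between the separate, relaxed molecules of the two sides: what the product side has, less what the reactant side has; each species counts as an ideal gas at 1 atm, 298.15 K. This step's reaction energy: 14.8 kcal/mol in electronic energy, -0.7 kcal/mol in free energy; the correction is -15.5 kcal/mol. One molecule ends as two, so vibration has turned into free motion: the entropy term alone comes to -13.4 kcal/mol; beside the entropy term stands -2.1 kcal/mol of zero-point energy and thermal enthalpy. Across all classes, over 8,144 computed steps in which one molecule becomes two (none larger than 24 non-hydrogen atoms), around a median of -15.1 kcal/mol, four in five of the corrections lie from -17.1 kcal/mol to -13.3 kcal/mol; for a step whose class is not counted, that gives: electronic reaction energy less 15.1 kcal/mol, margin 2.0 kcal/mol. That margin comes from the steps counted, most of which lose a small molecule, and does not hold for every class: many steps that split a molecule take off about 18 kcal/mol. Among 93 counted steps of this class the median correction is -15.5 kcal/mol; -17.1 kcal/mol to -14.4 kcal/mol holds four in five; this step lies inside that range. On a further step of the class the estimate of the reaction energy in free energy is its electronic reaction energy less 15.5 kcal/mol, give or take 1.6 kcal/mol, that range's farthest reach from its median; both margins are on the correction between the two kinds of energy, neither on the level's own error. The coarser rule, worked on this step, gives -0.3 kcal/mol where the calculation has -0.7 kcal/mol: 0.4 kcal/mol apart, inside the coarser rule's margin of 2.0 kcal/mol. The class's rule on this step: 14.8 kcal/mol less 15.5 kcal/mol gives -0.7 kcal/mol, which is the computed value to the tenth; on this step the class's rule is the closer of the two. Oxidised sulfur needs a larger basis than def2-SVP. With the geometries unchanged, a better level, ωB97M-V/def2-TZVP, gives this step an electronic reaction energy of +21.1 kcal/mol. In free energy that makes +5.6 kcal/mol, which is uphill, not downhill.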